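A: Take the drawing: `CC(C)O/[CH:2]=[CH:9]/[O:8][CH2:6][C:4]#[CH:5]>>CC(C)O[C@H:2]([CH:5]=[C:4]=[CH2:6])[CH:9]=[O:8]`. An isopropoxy group sits on C2, and the neighbouring C9 carries O8. O8 is bonded to the methylene C6, and C6 is bonded to the alkyne carbon C4. The other alkyne carbon, C5, bears one hydrogen.

B: Which bonds must change?

A: C2-C5 forms and O8-C6 breaks. C2-C9 drops to a single bond and C4-C5 drops to a double bond, while C9-O8 and C6-C4 each rise to a double bond. The reacting atoms form a ring of six atoms at the transition state.

A: As drawn, from left to right, this step is a propargyl Claisen-type [3,3]-sigmatropic rearrangement to an allene.

B: What would one expect from the structures alone?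

A: The forecaster reasoned that the linear alkyne should make the cyclic array slightly costlier than the allyl case. It thought the isopropoxy group on C2 should lower the barrier a little. The forecaster argued that losing the enol ether conjugation should leave the step less downhill than the allyl case. It assumed the allene should be less stable than the alkyne it replaces. The forecaster judged that the carbonyl pi bond and the new sigma bond should still make the step clearly exothermic.

B: How high is the saddle point?

A: What follows is electronic energy at ωB97M-V/def2-TZVP on geometries from B3LYP-D3(BJ)/def2-SVP in the gas phase wherever nothing else is named, with each barrier counted from the reactant at its lowest located minimum. The calculation finds a 29.1 kcal/mol barrier in electronic energy above the reactant at its lowest located minimum at ωB97M-V/def2-TZVP//B3LYP-D3(BJ)/def2-SVP in the gas phase. The blind forecast of 30.0 kcal/mol for the barrier in electronic energy above the reactant at its lowest located minimum at ωB97M-V/def2-TZVP//B3LYP-D3(BJ)/def2-SVP in the gas phase lies 0.9 kcal/mol over the calculated value and counts as a hit.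

B: And with zero-point energy?

A: The saddle point then carries a 27.4 kcal/mol barrier in electronic energy with zero-point energy above the reactant at its lowest located minimum at ωB97M-V/def2-TZVP//B3LYP-D3(BJ)/def2-SVP in the gas phase. Enthalpy brings a 27.0 kcal/mol barrier in enthalpy above the reactant at its lowest located minimum at ωB97M-V/def2-TZVP//B3LYP-D3(BJ)/def2-SVP in the gas phase.

B: What does the free energy of activation stand for?

A: It is the height of the climb that sets the rate of the step, with thermal motion and entropy counted in. The harmonic treatment yields a 28.7 kcal/mol barrier in free energy (harmonic, 1 atm) above the reactant at its lowest located minimum at ωB97M-V/def2-TZVP//B3LYP-D3(BJ)/def2-SVP in the gas phase. The other standard state yields a 28.7 kcal/mol barrier in free energy (harmonic, 1 M) above the reactant at its lowest located minimum at ωB97M-V/def2-TZVP//B3LYP-D3(BJ)/def2-SVP in the gas phase.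

B: And the low modes?

A: Their treatment brings a 28.1 kcal/mol barrier in free energy (low modes after Grimme, 1 atm) above the reactant at its lowest located minimum at ωB97M-V/def2-TZVP//B3LYP-D3(BJ)/def2-SVP in the gas phase. At the other standard state, the step has a 28.1 kcal/mol barrier in free energy (low modes after Grimme, 1 M) above the reactant at its lowest located minimum at ωB97M-V/def2-TZVP//B3LYP-D3(BJ)/def2-SVP in the gas phase.

B: From where else can the count start?

A: The minimum at the reactant end of the path is a starting point of its own. Counting from there, the step has a 28.7 kcal/mol barrier in electronic energy above the minimum at the reactant end of the path at ωB97M-V/def2-TZVP//B3LYP-D3(BJ)/def2-SVP in the gas phase.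

B: Where does the step lead?

A: The step has a reaction energy of -22.5 kcal/mol in electronic energy between the minima at the two ends of the path at B3LYP-D3(BJ)/def2-SVP in the gas phase. The path shows a reaction energy of -21.3 kcal/mol in electronic energy between the minima at the two ends of the path at ωB97M-V/def2-TZVP//B3LYP-D3(BJ)/def2-SVP in the gas phase. The two sides give a reaction energy of -22.6 kcal/mol in electronic energy between the separate, relaxed molecules of the two sides at ωB97M-V/def2-TZVP//B3LYP-D3(BJ)/def2-SVP in the gas phase. The blind forecast of -14.0 kcal/mol for the reaction energy in electronic energy between the separate, relaxed molecules of the two sides at ωB97M-V/def2-TZVP//B3LYP-D3(BJ)/def2-SVP in the gas phase lies 8.6 kcal/mol over the calculated value.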